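What changes in the step `N[C:5](=O)[N:9](N)[C:6](O)=[O:7]>>N[C:5](=O)[O:7]/[C:6](O)=[N:9]/N`, how far does its barrier differ between two levels of calculation, and what is to be allowed for on a next step of its class? In `N[C:5](=O)[N:9](N)[C:6](O)=[O:7]`, the nitrogen N9 carries an amino group, a carbamoyl group through C5 and a carboxylic acid group through C6, whose carbonyl oxygen is O7. What changes in this step is this: a carbon-oxygen bond forms, a carbon-nitrogen bond breaks, a carbon-nitrogen single bond becomes a double bond and a carbon-oxygen double bond becomes a single bond; the class of this step holds steps that start from one molecule, taken from two public data sets and computed anew, that share one pattern of such changes with it. Membership goes by the changing bonds and by which of them share an atom, not by what else the molecule bears; the largest member has 10 non-hydrogen atoms. The reactant is an open-chain hydrazine derivative, and C5 and C6 both stand directly on N9, each as a carbonyl carbon. Among the labelled atoms, C5-O7 forms, N9-C5 breaks, N9-C6 rises to a double bond and C6-O7 drops to a single bond. At the saddle point, C5, O7, C6 and N9 form a ring of four atoms. What is new in the product `N[C:5](=O)[O:7]/[C:6](O)=[N:9]/N` is the oxygen link between the two carbons: O7 now joins C5 to C6, C6 bears O7, the hydroxyl group and a double bond to N9, and N9 bears the amino group and C6. Gas phase, electronic energies, barriers from the minimum at the reactant end of the path; the geometries come from B3LYP-D3(BJ)/def2-SVP. At M06-2X/def2-TZVP this step's barrier is 57.0 kcal/mol, at ωB97M-V/def2-TZVP 55.2 kcal/mol: a move by -1.8 kcal/mol. Eight of ten of the 122 steps of its class computed alike show a move between -3.6 kcal/mol and -1.6 kcal/mol, with a median of -2.3 kcal/mol: this step lies inside that span. For a next step of this class computed alike, add the class's median to its barrier at M06-2X/def2-TZVP and allow 1.3 kcal/mol either way for the barrier at ωB97M-V/def2-TZVP: the sum lay that near in eight of ten or more of the steps counted. Taken as it is, this step's barrier at M06-2X/def2-TZVP misses the one at ωB97M-V/def2-TZVP by 1.8 kcal/mol; the class's median added gives a sum of 54.7 kcal/mol, 0.5 kcal/mol away: within the allowance. This step is one of the 122 steps counted.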